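Look at what sits on the reacting atoms in `O=c1o[cH:3][cH:7][cH:2][c:1]1C(F)(F)F.Br[C:8]#[CH:5]>>O=C1O[C@@H:3]2[CH:7]=[CH:2][C@@:1]1(C(F)(F)F)[C:8](Br)=[CH:5]2`. On the ring, C1 carries the trifluoromethyl group and is bonded to the carbonyl carbon. C3, at the other end of the reacting stretch, carries a hydrogen and is bonded to the ring oxygen. Between them lie C2 and C7. And the alkyne? C8 carries the bromine and C5 a hydrogen. Which bonds must form? Two of them: C1-C8 and C3-C5. In the product, C2-C7 has risen to a double bond, C5-C8 has dropped from a triple to a double bond, and C1-C2 and C3-C7 have become single bonds.

As drawn, from left to right, this step is a Diels-Alder reaction of a 2-pyrone with an alkyne.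

How high is the barrier of this step? Is it one number at all, once you change the kind of energy? And does it stay the same when you change the point from which you count?

Let us fix a convention: the level is ωB97M-V/def2-TZVP//B3LYP-D3(BJ)/def2-SVP in the gas phase and the energies are given in electronic energy, unless something else is named; a barrier is counted from the separated molecules. The saddle point then stands at a 25.9 kcal/mol barrier in electronic energy above the separated molecules at ωB97M-V/def2-TZVP//B3LYP-D3(BJ)/def2-SVP in the gas phase.

Now walk through the kinds of energy. Take zero-point energy, and you have a 26.2 kcal/mol barrier in electronic energy with zero-point energy above the separated molecules at ωB97M-V/def2-TZVP//B3LYP-D3(BJ)/def2-SVP in the gas phase. Enthalpy comes next, with a 25.7 kcal/mol barrier in enthalpy above the separated molecules at ωB97M-V/def2-TZVP//B3LYP-D3(BJ)/def2-SVP in the gas phase.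

The next kind is the one that enters the rate of a step: the gap between the transition state and the starting point once temperature and entropy are counted in.

Which free energy do you mean, though? The harmonic treatment yields a 37.8 kcal/mol barrier in free energy (harmonic, 1 atm) above the separated molecules at ωB97M-V/def2-TZVP//B3LYP-D3(BJ)/def2-SVP in the gas phase. Treat the low modes after Grimme, and you have a 38.3 kcal/mol barrier in free energy (low modes after Grimme, 1 atm) above the separated molecules at ωB97M-V/def2-TZVP//B3LYP-D3(BJ)/def2-SVP in the gas phase. Now change the standard state. The harmonic treatment then brings a 35.9 kcal/mol barrier in free energy (harmonic, 1 M) above the separated molecules at ωB97M-V/def2-TZVP//B3LYP-D3(BJ)/def2-SVP in the gas phase, and the Grimme treatment brings a 36.4 kcal/mol barrier in free energy (low modes after Grimme, 1 M) above the separated molecules at ωB97M-V/def2-TZVP//B3LYP-D3(BJ)/def2-SVP in the gas phase.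

From where do you count? So far, every figure started from the separated molecules. The two partners also form a complex, and the calculation counts from there as well, which gives a 30.8 kcal/mol barrier in electronic energy above the complex of the two partners at ωB97M-V/def2-TZVP//B3LYP-D3(BJ)/def2-SVP in the gas phase. In free energy, the same complex serves as the zero for a 32.4 kcal/mol barrier in free energy (low modes after Grimme, 1 M) above the complex of the two partners at ωB97M-V/def2-TZVP//B3LYP-D3(BJ)/def2-SVP in the gas phase.

Counted from the complex of the two partners the barrier in electronic energy at B3LYP-D3(BJ)/def2-SVP in the gas phase is 6.4 kcal/mol higher than counted from the separated molecules. The depth of the complex is no sharp number here: in a double-zeta basis close partners borrow each other's basis functions, and that lowers both the complex and the transition state by a few kcal/mol against the separated molecules.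

Where does the step lead? The path has a reaction energy in electronic energy between the minima at the two ends of the path at B3LYP-D3(BJ)/def2-SVP in the gas phase that comes to -33.5 kcal/mol. It also has a reaction energy in electronic energy between the minima at the two ends of the path at ωB97M-V/def2-TZVP//B3LYP-D3(BJ)/def2-SVP in the gas phase that comes to -37.1 kcal/mol.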